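In `C/[CH:8]=[CH:9]\[CH2:6][O:2]/[CH:4]=[CH:3]/[N+](=O)[O-]` an ether oxygen, O2, links an allyl fragment to a vinyl fragment. The vinyl carbon C3 bears a nitro group, and C8, at the outer end of the allyl double bond, bears a methyl group on the same side of that double bond as the methylene C6. In the step to `C[C@H:8]([CH:9]=[CH2:6])[C@@H:3]([N+](=O)[O-])[CH:4]=[O:2]`, C3-C8 forms and O2-C6 breaks. C4-O2 rises to a double bond, C6-C9 rises to a double bond, C3-C4 drops to a single bond and C9-C8 drops to a single bond. The reacting atoms form a ring of six atoms in a chair shape at the transition state.

The forecaster reasoned that the nitro group on C3 would take up charge from an oxygen end turning enolate-like, and that this should ease the climb. The forecaster argued that donation from the ether oxygen into the nitrovinyl unit would steady the reactant, and that this conjugation would be lost on the way. It thought that the methyl group on C8 would have to stand pseudo-axial in the chair at some cost. On balance the barrier was expected to lie somewhat below that of the unsubstituted rearrangement. For the reaction energy, the forecaster reasoned that the new carbonyl group should release energy. It expected that gain to be reduced by the lost conjugation, by the change from an internal to a terminal alkene, and by a nitro group on a saturated carbon next to the aldehyde.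

A convention comes before any energy: unless something else is named, an energy here is an electronic energy at ωB97M-V/def2-TZVP on geometries from B3LYP-D3(BJ)/def2-SVP in the gas phase, and a barrier is counted from the reactant at its lowest located minimum. The saddle point stands at a barrier of 31.2 kcal/mol in electronic energy above the reactant at its lowest located minimum at ωB97M-V/def2-TZVP//B3LYP-D3(BJ)/def2-SVP in the gas phase. The blind forecast of 25.0 kcal/mol for the barrier in electronic energy above the reactant at its lowest located minimum at ωB97M-V/def2-TZVP//B3LYP-D3(BJ)/def2-SVP in the gas phase was 6.2 kcal/mol too low. For the balance between the two sides, the blind forecast of -13.0 kcal/mol for the reaction energy in electronic energy between the separate, relaxed molecules of the two sides at ωB97M-V/def2-TZVP//B3LYP-D3(BJ)/def2-SVP in the gas phase was 0.4 kcal/mol too high, which counts as a hit.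

The same saddle point carries other numbers. Among the kinds of energy, going from electronic energy to electronic energy with zero-point energy at B3LYP-D3(BJ)/def2-SVP in the gas phase lowers the barrier, counted from the reactant at its lowest located minimum, by 1.6 kcal/mol. Next, going from electronic energy to enthalpy at B3LYP-D3(BJ)/def2-SVP in the gas phase lowers the barrier, counted from the reactant at its lowest located minimum, by 2.0 kcal/mol. The free energy of activation is the free energy of the transition state minus that of the reactant, thermal and entropic terms included. In its harmonic form, going from electronic energy to free energy (harmonic, 1 atm) at B3LYP-D3(BJ)/def2-SVP in the gas phase moves the barrier, counted from the reactant at its lowest located minimum, by 0.2 kcal/mol, which counts as about the same. With the other treatment of the low modes and the other standard state, the calculation gives a barrier of 30.7 kcal/mol in free energy (low modes after Grimme, 1 M) above the reactant at its lowest located minimum at ωB97M-V/def2-TZVP//B3LYP-D3(BJ)/def2-SVP in the gas phase. The starting point of the count can also be changed, which yields a barrier of 30.7 kcal/mol in electronic energy above the minimum at the reactant end of the path at ωB97M-V/def2-TZVP//B3LYP-D3(BJ)/def2-SVP in the gas phase.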